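At the reactant end of the path, before any bond has started to change, two partners are present, each with all of its drawn bonds intact: the alkyne `FC[C:1]#[CH:6]` and the borane `C[BH:9]C`. The product side of the step is the single molecule `C[B:9](C)[C:1](CF)=[CH2:6]`. The step drawn here, read from left to right, is a hydroboration of an alkyne by a free monomeric borane, boron and hydrogen adding to one side over four centres.

The alkyne is a terminal one, and its triple bond joins C1 and C6. C6 is the terminal carbon and bears one hydrogen. C1 is the internal carbon and bears no hydrogen; its substituent is a fluoromethyl group, a methylene carbon that carries the fluorine atom. The fluorine therefore stands one carbon away from C1 and is itself no reacting atom. The borane is dimethylborane: B9 carries two methyl groups and the hydrogen H9, three substituents in all. No atom in either reactant carries a formal charge.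

Reading across the arrow, two bonds form and one breaks. C1-B9 is a new bond between the internal alkyne carbon and boron. C6-H9 is a new bond between the terminal alkyne carbon and the hydrogen that boron carried. B9-H9 breaks. The four atoms C1, C6, B9 and H9 are the reacting centres. C1-C6 is drawn as a triple bond on the left and as a double bond on the right; the two carbons stay joined, and this bond counts among neither the forming nor the breaking bonds. The carbon-fluorine bond and the bonds from boron to its two methyl groups are drawn alike on both sides.

The product can be checked atom by atom. B9 again has three substituents, now the two methyl groups and C1. C1 carries B9, the fluoromethyl group and the double bond to C6, with the boron and the fluoromethyl group on the same carbon. C6 has become a methylene end that carries two hydrogens, the former H9 and the one it bore in the alkyne. No atom of the product carries a formal charge.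

Counted from the complex of the two partners, the energies are electronic, at B3LYP-D3(BJ)/def2-SVP in the gas phase; how far a bond has come is measured by the share made of its change in Wiberg bond order from end to end of the path. This step's barrier is 4.6 kcal/mol and its reaction energy -52.2 kcal/mol. The saddle point in numbers: C1-B9 1.88 Å (bond order 0.43), C6-H9 1.98 Å (bond order 0.08) and B9-H9 1.24 Å (bond order 0.82). At the saddle point the three forming and breaking bonds have come 21% of their way on the mean; its class, 92 steps computed alike, has a median of 28%, with eight of ten from 21% to 34%: this step lies at the lower edge of that span, within a point of its end. Cut in two at their median reaction energy, -48.9 kcal/mol, these steps part so: the more downhill half has its saddle points at a median of 26%, the other half at 29%: 3 points apart, the more downhill half the less far along, but step by step the tie is weak (a correlation of +0.27 between reaction energy and progress; under +0.50): in this class the two halves do not part clearly; this step is of the more downhill half. Three classes computed alike, in the order of their median reaction energies, each with that median and with the median of how far the bonds have come at its saddle points: this step's own class, 92 steps: -48.9 kcal/mol, 28%; 153 steps of the kind a hetero-Diels-Alder reaction of a heterodiene with an alkene: -28.7 kcal/mol, 36%; 224 steps of the kind a retro-Diels-Alder loss of an alkyne from a 7-oxanorbornadiene to a furan: +11.2 kcal/mol, 60%. Within 7 points of the median of this step's class: there lie eight of ten or more of its steps, and so much a next step of the class has to allow for.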